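I start at the reactant end of the path, with the bicyclic structure as drawn and every bond in place. The reaction as drawn is `FC(F)(F)[C:7]1=[C:2](C(F)(F)F)[C@@:4]2(c3ccco3)O[C@@H:5]1[CH:3]=[CH:8]2>>FC(F)(F)[c:7]1[c:2](C(F)(F)F)[c:4](-c2ccco2)o[cH:5]1.[CH:8]#[CH:3]`. The step drawn here, read from left to right, is a retro-Diels-Alder loss of an alkyne from a 7-oxanorbornadiene to a furan.

I take the skeleton apart. C4 and C5 are the bridgeheads, and I count three bridges between them. One is a single oxygen atom. One is C2 and C7, joined by a double bond, each carrying a trifluoromethyl group. One is C3 and C8, joined by a double bond, each carrying a hydrogen. C8 hangs on C4 and C3 hangs on C5. C4, C2, C7, C5, C3 and C8 run round a carbon ring. C4 also holds a furan ring, and that ring appears unchanged on the right of the arrow. C5 holds a hydrogen.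

Now the right side. C3 and C8 have left as acetylene, with a triple bond between them. What stays behind is a new furan ring made of the oxygen, C4, C2, C7 and C5. It keeps the trifluoromethyl groups on C2 and C7, the furan ring on C4 and the hydrogen on C5.

So I have my bond count. Two bonds break, C4-C8 and C5-C3, one at each bridgehead. Nothing new is joined. Two open matters stay with me: where the transition state lies, and how high the barrier stands.

I fix my terms now: barriers are counted from the minimum at the reactant end of the path; unless something else is named they are given in electronic energy, in the gas phase, at B3LYP-D3(BJ)/def2-SVP. For the bonds, the bond orders are of Wiberg's kind, in the IAO basis and the charges are IAO charges.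

I look at C4-C8 and C5-C3 on the climb. 24% into the stretch of the path in which the bonds change, the electronic energy at B3LYP-D3(BJ)/def2-SVP in the gas phase stands at 20.7 kcal/mol above the minimum at the reactant end of the path; C4-C8 is 1.96 Å long (bond order 0.68), C5-C3 is 1.72 Å long (0.83). Along the path the bonds change in one stage.

Where does the transition state lie? The transition state comes at 53% of the stretch of the path in which the bonds change. Judged by how far the bond changes have come, the transition state is central.

How high is the barrier there? The calculation gives a barrier of 33.7 kcal/mol in electronic energy above the minimum at the reactant end of the path at B3LYP-D3(BJ)/def2-SVP in the gas phase. Beside it stands a barrier of 39.9 kcal/mol in electronic energy above the minimum at the reactant end of the path at ωB97M-V/def2-TZVP//B3LYP-D3(BJ)/def2-SVP in the gas phase.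

I read C4-C8 and C5-C3 once more at that place. 53% into the stretch of the path in which the bonds change, the electronic energy at B3LYP-D3(BJ)/def2-SVP in the gas phase stands at 33.7 kcal/mol above the minimum at the reactant end of the path; C4-C8 is 2.23 Å long (bond order 0.34), C5-C3 is 2.02 Å long (0.46).

The point at 53% of that stretch is not the path's end: its energy stands 27.8 kcal/mol above the minimum at the product end of the path. The step carries a reaction energy of 5.9 kcal/mol in electronic energy between the minima at the two ends of the path at B3LYP-D3(BJ)/def2-SVP in the gas phase.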